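Two molecules, as drawn: `CC(C)(Br)[C:2]#[CH:9].C[S:5][OH:1]>>CC(C)(Br)[C:2](=[CH2:9])[S@@:5](C)=[O:1]`. The step drawn here, read from left to right, is a syn addition of a sulfenic acid to an alkyne over five centres, giving the vinyl sulfoxide. On the alkyne, C9 is the terminal carbon and bears one hydrogen, while C2 bears a tertiary carbon carrying two methyl groups and a bromine. On the sulfenic acid, S5 bears a methyl group and O1, and O1 bears H1. Two bonds form and one breaks. H1 passes from O1 to C9: O1-H1 breaks and C9-H1 forms. At the inner alkyne carbon, C2-S5 forms. C9-C2, a triple bond in the alkyne, is a double bond in the product. New in the product are a methylene end at C9, which now bears two hydrogens, and a sulfoxide sulfur on C2, with S5 doubly bonded to O1. Both barriers start from the separated molecules; B3LYP-D3(BJ)/def2-SVP, gas phase, is the level of geometries, harmonic frequencies and energies alike; in this class two molecules meet at the saddle point. The energy that vibrations keep at absolute zero, the zero-point energy, differs between starting point and saddle point: that difference is added to the electronic barrier. The correction of -0.9 kcal/mol carries this step's electronic barrier, 4.2 kcal/mol, to the barrier with zero-point energy, 3.3 kcal/mol. Among 338 steps of this class the correction runs from -1.6 kcal/mol to -0.7 kcal/mol in four cases of five, with -1.3 kcal/mol as its median; the step told here lies inside that range. With 1.3 kcal/mol taken off, the electronic barrier met the barrier with zero-point energy within 0.6 kcal/mol in at least four of five counted steps; the same serves for a further step of the class. Tried on this step: 4.2 kcal/mol with 1.3 kcal/mol taken off comes to 2.9 kcal/mol; the calculation gives 3.3 kcal/mol: 0.4 kcal/mol off, inside the margin.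

How often such an estimate holds was counted on some computed cases of the class; for further cases it may hold less often.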